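`Clc1ccccc1[C:1](/[CH:8]=[CH:7]\[CH:3]=[CH2:5])=[O:2]`

Note to self, groups as drawn. C1 is a ketone carbon, double-bonded to O2, and it carries two things: an ortho-chlorophenyl group, with the chlorine on the ring carbon next to the one bonded to C1, and a four-carbon chain running C8, C7, C3, C5. Along that chain C8 and C7 share one double bond, and C3 and C5 share another. C8, C7 and C3 each bear one hydrogen, and C5 is a methylene end with two. O2 bears nothing beyond C1. Across the C7-C8 double bond, C1 and C3 stand on the same side as drawn.

The step: `Clc1ccccc1[C:1](/[CH:8]=[CH:7]\[CH:3]=[CH2:5])=[O:2]>>Clc1ccccc1[C:1]1=[CH:8][CH:7]=[CH:3][CH2:5][O:2]1`.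

As drawn, from left to right, this step is a 6 pi electrocyclic ring closure.

Leaving the aryl ring aside, the three double bonds of the reactant make a chain of six atoms: O2, C1, C8, C7, C3, C5. The two ends of that chain are O2 and C5, and these are the atoms that join. C5-O2 forms, the one new sigma bond, and no bond breaks. The other changes are changes of order along the chain. C1-O2 drops to a single bond. C8-C1 rises to a double bond. C7-C8 drops to a single bond. C3-C7 rises to a double bond. C5-C3 drops to a single bond.

What is new in the product is a six-membered ring of one oxygen and five carbons. O2 is now a ring ether oxygen, C5 a ring methylene, and the chlorophenyl group stays on C1 with its chlorine untouched.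

Barriers from the reactant at its lowest located minimum, in electronic energy, in the gas phase, on geometries optimised at B3LYP-D3(BJ)/def2-SVP. At B3LYP-D3(BJ)/def2-SVP this step's barrier is 21.2 kcal/mol, at ωB97M-V/def2-TZVP 22.2 kcal/mol: a move by +1.0 kcal/mol. For that change the class's median is +1.8 kcal/mol over 171 steps computed alike; eight of ten lie between +1.0 kcal/mol and +3.1 kcal/mol; this step lies at the lower edge of that span. In eight of ten or more of these steps the class's median, added to the barrier at B3LYP-D3(BJ)/def2-SVP, gave the barrier at ωB97M-V/def2-TZVP to within 1.3 kcal/mol: on a next step of the class computed alike allow for that much. For this step too the sum came within the allowance: 23.0 kcal/mol, 0.8 kcal/mol from its barrier at ωB97M-V/def2-TZVP.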